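Student: Looking at `Cl[C:4]#[N+:6][O-:1].COC[C:7](C)=[S:5]>>COC[C@@:7]1(C)[O:1][N:6]=[C:4](Cl)[S:5]1`, which bonds have to be made and broken, and what exactly is each molecule on the two sides?

Tutor: C4-S5 and O1-C7 have to be made. As drawn, from left to right, this step is a 1,3-dipolar cycloaddition of a nitrile oxide to a thiocarbonyl group. In `[O-:1][N+:6]#[C:4]Cl`, a small molecule, chlorine sits on C4, C4 is triple-bonded to N6, and N6 is bonded to O1. N6 bears a formal positive charge and O1 a formal negative charge. In `COC[C:7](C)=[S:5]`, the thiocarbonyl compound, S5 is double-bonded to C7. C7 also bears a methyl group and a methoxymethyl group, whose ether oxygen stands one carbon away from C7. The product `COC[C@@:7]1(C)[O:1][N:6]=[C:4](Cl)[S:5]1` is a single molecule with a five-membered ring holding C7, O1, N6, C4 and S5. No bond is gone outright on the product side: C4-N6 drops from a triple to a double bond, and S5-C7 drops to a single bond. The formal charges on N6 and O1 are gone. C7 is now a stereocentre, bonded to O1, S5, the methyl group and the methoxymethyl group, and the drawing gives it one defined configuration.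

Electronic energies in the gas phase are used throughout; reaction energies are differences between the separate, relaxed molecules of the two sides; one set of geometries, optimised at B3LYP-D3(BJ)/def2-SVP, serves both levels. The reaction energy of this step is -50.2 kcal/mol at B3LYP-D3(BJ)/def2-SVP, -57.7 kcal/mol at ωB97M-V/def2-TZVP, a shift of -7.5 kcal/mol. Within the class, over 71 counted steps, shifts run from -9.4 kcal/mol to -6.5 kcal/mol in eight cases of ten, with a median of -7.5 kcal/mol; among those counted, this step lies inside that span. As to a further step of the class, take 7.5 kcal/mol off the value at B3LYP-D3(BJ)/def2-SVP, and the result estimates that step's reaction energy at ωB97M-V/def2-TZVP, with a margin of 1.9 kcal/mol, that span's farthest reach from its median; that margin is on the change of level alone. On this step -50.2 kcal/mol less 7.5 kcal/mol gives -57.7 kcal/mol, which is the value computed at ωB97M-V/def2-TZVP to the tenth.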